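Two exits from one molecule. I start with `CCCC1([N+](=O)[O-])CCCCC1`, a six-membered ring that carries a propyl chain and a nitro group on one ring carbon. Path 1 I write as `CC[CH2:3][C:5]1([N+:7](=[O:8])[O-:2])CCCCC1>>CC[CH:3]=[C:5]1CCCCC1.[N:7](=[O:8])[OH:2]`. Path 2 I write as `CCC[C:5]1([N+:7](=[O:8])[O-:2])CCCC[CH2:11]1>>CCC[C:5]1=[CH:11]CCCC1.[N:7](=[O:8])[OH:2]`. The two drawings share a lot. The ring carbon C5 gives up its nitro group on either path: C5-N7 breaks. The nitro oxygen O2 picks up a hydrogen on either path. So each path makes one bond and breaks two. The difference lies in where that hydrogen comes from.

On path 1 it is H3, on C3, the chain carbon bonded to C5. H3-C3 breaks, H3-O2 forms, and C3-C5 rises to a double bond. That double bond lies outside the ring, in `CC[CH:3]=[C:5]1CCCCC1`. On path 2 it is H11, on C11, the ring carbon bonded to C5. H11-C11 breaks, H11-O2 forms, and C11-C5 rises to a double bond. That double bond lies inside the ring, in `CCCC1=CCCCC1`. Both paths also release `O=NO`.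

Now my questions. What does each transition state look like? How high is each barrier? Which path comes out with the smaller one, and what sets the two saddle points apart?

I take path 1 to its transition state. The optimised structure has lengths of 1.28 Å for H3-O2 and 1.35 Å for H3-C3 and 2.30 Å for C5-N7 at the transition state of path 1. I turn to path 2 and read the matching bonds. Its saddle point shows lengths of 1.30 Å for H11-O2 and 1.34 Å for H11-C11 and 2.35 Å for C5-N7 at the transition state of path 2.

Geometry alone gives me no height. I need energies now. Here the level is ωB97M-V/def2-TZVP//B3LYP-D3(BJ)/def2-SVP in the gas phase, energies are told in electronic energy and a barrier is measured from the reactant at its lowest located minimum, save where something else is named. I set the two paths against each other: from path 1 to path 2 the barrier in electronic energy above the reactant at its lowest located minimum at ωB97M-V/def2-TZVP//B3LYP-D3(BJ)/def2-SVP in the gas phase goes up by 2.0 kcal/mol, from 45.4 kcal/mol to 47.4 kcal/mol. I write the verdict down: path 1 is favoured over path 2, of the paths computed.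

Next, the transition states side by side. For bond progress and charges I need one convention: the charges are IAO charges and the bond orders are of Wiberg's kind, in the IAO basis, at B3LYP-D3(BJ)/def2-SVP. I begin with the bond that both paths break. C5-N7 at the transition state of path 2, 2.35 Å, is longer than that bond at the transition state of path 1, 2.30 Å. How far has that bond come against the new bond to O2? At the transition state of path 1, H3-O2 is less advanced than C5-N7. I check the other saddle point. At the transition state of path 2, H11-O2 is less advanced than C5-N7. Now I set C5-N7 beside H11-C11. C5-N7 is further along than H11-C11 at the transition state of path 2. And where do the saddle points stand along their paths? The transition state is late in both paths.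

Charges come next. The two paths are about the same in the charge on C5, the charge on N7 and the charge on O2, all at the transition state. The atoms that differ between the paths are the hydrogen in transit and the carbon it leaves. Path 1 has a charge of 0.28 e on H3 at the transition state of path 1 and a charge of -0.29 e on C3. Path 2 has a charge of 0.27 e on H11 at the transition state of path 2 and a charge of -0.29 e on C11.

What about the product side of each path? The reaction energy in electronic energy between the separate, relaxed molecules of the two sides at ωB97M-V/def2-TZVP//B3LYP-D3(BJ)/def2-SVP in the gas phase on path 1, 22.0 kcal/mol, and that on path 2, 21.1 kcal/mol, are about the same. One check remains on the two barriers. The barrier in electronic energy above the reactant at its lowest located minimum at B3LYP-D3(BJ)/def2-SVP in the gas phase on path 1, 43.3 kcal/mol, is lower than that on path 2, 45.1 kcal/mol.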